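Each of the three nitrogen atoms of the azimine `C/[N:6]=[N+:1](\C)[N-:3]C` carries a methyl group: N6 at one end, N1 in the middle and N3 at the other end, with a formal positive charge on N1 and a formal negative charge on N3. In the alkyne `FC(F)(F)[C:9]#[C:8]C(F)(F)F`, the two carbon atoms of the triple bond, C8 and C9, each carry a trifluoromethyl group. The reaction as drawn is `C/[N:6]=[N+:1](\C)[N-:3]C.FC(F)(F)[C:9]#[C:8]C(F)(F)F>>C[N:6]1[N:1](C)[N:3](C)[C:8](C(F)(F)F)=[C:9]1C(F)(F)F`. The step drawn here, read from left to right, is a 1,3-dipolar cycloaddition of an azimine to an alkyne. Read from the structures, N6-C9 forms and N3-C8 forms, so a ring of five atoms closes, made up of N6, N1, N3, C8 and C9. N6-N1 drops to a single bond, and C9-C8, a triple bond on the left, is drawn as a double bond in the ring of the product. The methyl and trifluoromethyl groups stay on the atoms that bore them.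

The saddle point, in which the reacting atoms form a ring of five atoms, and the minima on both sides were optimised at B3LYP-D3(BJ)/def2-SVP. How high does the saddle point stand above the separated molecules, what energy separates the two sides of the reaction, and how far do these numbers differ from level to level? For the answers, what follows is electronic energy at B3LYP-D3(BJ)/def2-SVP in the gas phase wherever nothing else is named, with each barrier counted from the separated molecules. The calculation finds a barrier of 7.5 kcal/mol in electronic energy above the separated molecules at B3LYP-D3(BJ)/def2-SVP in the gas phase. The step as a whole comes with a -63.5 kcal/mol reaction energy in electronic energy between the separate, relaxed molecules of the two sides at B3LYP-D3(BJ)/def2-SVP in the gas phase.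

Every other level is a single point on these same geometries. The first keeps the functional of the optimisation and changes the basis set. This single point yields a barrier of 12.3 kcal/mol in electronic energy above the separated molecules at B3LYP-D3(BJ)/def2-TZVP//B3LYP-D3(BJ)/def2-SVP in the gas phase. For the two sides of the reaction, it gives a -52.8 kcal/mol reaction energy in electronic energy between the separate, relaxed molecules of the two sides at B3LYP-D3(BJ)/def2-TZVP//B3LYP-D3(BJ)/def2-SVP in the gas phase. In electronic energy in the gas phase, the change from B3LYP-D3(BJ)/def2-SVP to B3LYP-D3(BJ)/def2-TZVP//B3LYP-D3(BJ)/def2-SVP raises the barrier, counted from the separated molecules, by 4.8 kcal/mol.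

The next single point keeps that basis set and takes a different functional. Here the saddle point stands at a barrier of 15.6 kcal/mol in electronic energy above the separated molecules at ωB97X-D/def2-TZVP//B3LYP-D3(BJ)/def2-SVP in the gas phase. The two sides of the reaction are then separated by a -59.4 kcal/mol reaction energy in electronic energy between the separate, relaxed molecules of the two sides at ωB97X-D/def2-TZVP//B3LYP-D3(BJ)/def2-SVP in the gas phase. In electronic energy in the gas phase, the change from B3LYP-D3(BJ)/def2-SVP to ωB97X-D/def2-TZVP//B3LYP-D3(BJ)/def2-SVP raises the barrier, counted from the separated molecules, by 8.1 kcal/mol.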